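The bonds to make and break carry their labels in this drawing: `O=[N+]([O-])c1ccc([C:1]2=[C:2](Cl)[C@H:3]3CC[C@@H:7]2[C:9]3=[O:6])cc1>>[O+:6]#[C-:9].O=[N+]([O-])c1ccc([C:1]2=[CH:7]CC[CH:3]=[C:2]2Cl)cc1`.

I start on the left. C9 is bonded to three atoms: O6, C3 and C7. It is a one-atom bridge, and C3 and C7 are the bridgeheads. Two other links join those bridgeheads. One is a pair of methylene groups. The other is C2 and C1, which share a double bond. C2 bears the chlorine. C1 bears the nitrophenyl ring. C3 and C7 carry one hydrogen each, on both sides of the arrow. I count one species on the left and two on the right.

Now the changes. C3-C9 breaks. C7-C9 breaks. That leaves C9 and O6 as the carbon monoxide on the right, and C9-O6 rises to the triple bond drawn there. C3-C2 rises to a double bond. C1-C7 rises to a double bond. C2-C1 drops to a single bond. The four atoms C3, C2, C1 and C7 now make up the diene on the right, inside a six-membered carbon ring. The chlorine and the nitrophenyl ring stay where they were.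

As drawn, from left to right, this step is a cheletropic loss of carbon monoxide from a cyclic ketone to a diene.

That settles the drawing. Four things stay open. How high is the barrier? Where on the path does the transition state lie? Do C3-C9 and C7-C9 change together or one after the other? Does the path stop at an intermediate on the way?

I fix my terms now. What follows is electronic energy at B3LYP-D3(BJ)/def2-SVP in the gas phase wherever nothing else is named, with each barrier counted from the minimum at the reactant end of the path. By bond order is meant the Wiberg bond order in the IAO basis, by charge the IAO charge.

I walk the path from the reactant end. My eyes stay on the two bonds to C9, by length and by bond order. At 26% of the stretch of the path in which the bonds change the electronic energy at B3LYP-D3(BJ)/def2-SVP in the gas phase is 25.4 kcal/mol above the minimum at the reactant end of the path, with C3-C9 at 1.94 Å (bond order 0.63), C7-C9 at 1.76 Å (0.75).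

Next I look for the saddle point. The transition state lies at 50% of the stretch of the path in which the bonds change. Judged by how far the bond changes have come, the transition state is central. The height of that saddle point comes out as a 35.3 kcal/mol barrier in electronic energy above the minimum at the reactant end of the path at B3LYP-D3(BJ)/def2-SVP in the gas phase. Right beside it stands a 37.4 kcal/mol barrier in electronic energy above the minimum at the reactant end of the path at ωB97M-V/def2-TZVP//B3LYP-D3(BJ)/def2-SVP in the gas phase.

Now the spacing of the two breaking bonds. I take each one on its own and ask where along the stretch it passes through its change. C3-C9 reaches half of its change at 42% of the stretch of the path in which the bonds change, and C7-C9 reaches half of its change at 48% of that stretch.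

And the intermediate? The path runs in one stage.

I go over the top and read the same two bonds once more. At 96% of the stretch of the path in which the bonds change the electronic energy at B3LYP-D3(BJ)/def2-SVP in the gas phase is 20.9 kcal/mol above the minimum at the reactant end of the path, with C3-C9 at 2.65 Å (bond order 0.05), C7-C9 at 2.57 Å (0.06). At 96% of that stretch the path is not yet at its end: the energy there lies 11.1 kcal/mol above the minimum at the product end of the path. The calculation gives a 9.8 kcal/mol reaction energy in electronic energy between the minima at the two ends of the path at B3LYP-D3(BJ)/def2-SVP in the gas phase.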